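In `c1ccc([N+:6](=[CH2:7])[O-:4])cc1.C[C:8]#[C:9]C=O>>C[C:8]1=[C:9](C=O)[CH2:7][N:6](c2ccccc2)[O:4]1`, the groups around the reacting atoms can be read directly off the drawing. The first molecule is a nitrone: its methylene end, C7, is joined by a double bond to the positively charged nitrogen N6, and N6 also bears a phenyl group and the negatively charged oxygen O4. The second molecule is an alkynyl aldehyde, a chain of four carbons with a triple bond between C8 and C9. C8 carries a methyl group, and C9 carries the formyl group. When the two molecules react, the methylene carbon C7 bonds to C9, giving the new bond C7-C9, while the oxygen O4 bonds to the methyl-bearing carbon C8, giving the new bond O4-C8. In the same step, C7-N6 drops to a single bond and C9-C8 drops to a double bond. The formal charges on N6 and O4 are gone from the drawn product. What is new in that product is a five-membered ring made up of one oxygen, one nitrogen and three carbons, with one carbon-carbon double bond in the ring.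

57 reactions that we have computed ourselves make up a card (the numbers of one class's reactions, counted together) of this reaction's class: each is, as drawn, a 1,3-dipolar cycloaddition of a nitrone to an alkyne; these reactions all pair a nitrone with a disubstituted alkyne. The setting: electronic energy, ωB97M-V/def2-TZVP//B3LYP-D3(BJ)/def2-SVP, the gas phase; a barrier is measured from the separated molecules. 12.0 kcal/mol is the card's median barrier, and 6.5 kcal/mol to 14.5 kcal/mol holds eight of ten of its barriers. For a member left out, the estimate by the others' median lies 2.3 kcal/mol from its calculated barrier on the mean; it comes within two kcal/mol for 61% of the members. Left out in its turn, this reaction is given 12.0 kcal/mol. The calculation on this reaction itself puts the barrier at 6.1 kcal/mol. This barrier lies under the lower end of the span in which eight of ten of the card's barriers lie. The estimate is 5.9 kcal/mol too high; this miss is larger than the card's mean error, 2.3 kcal/mol. At the saddle point, for C7-C9 the card's middle eight tenths run from 2.07 Å to 2.28 Å, the card's estimate is 2.20 Å, the calculated length 2.31 Å; for O4-C8 the card's middle eight tenths run from 2.02 Å to 2.32 Å, the card's estimate is 2.12 Å, the calculated length 2.01 Å.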